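Which bonds change in this step, and how far apart do two kinds of calculation put its barrier?

Start with the groups that sit on the reacting atoms, and read them off the reaction as drawn: `CC(=O)[C:8]#[N+:9][N-:5]C.N#C[C:2]#[C:7]C#N>>CC(=O)[c:8]1[n:9][n:5](C)[c:7](C#N)[c:2]1C#N`. The step drawn here, read from left to right, is a 1,3-dipolar cycloaddition of a nitrile imine to an alkyne.

Take the nitrile imine, `C[N-:5][N+:9]#[C:8]C(C)=O`, along its chain of three atoms, C8, N9 and N5. At one end, C8 carries an acetyl group, so a carbonyl carbon stands directly next to it, and a triple bond joins C8 to N9. N9, in the middle, bears the formal positive charge and no substituent. At the other end, N5 bears the formal negative charge and a methyl group.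

Now the alkyne, `N#C[C:2]#[C:7]C#N`. A triple bond joins C2 to C7, each of these two carbons carries one cyano group, and neither carries a hydrogen. With the same group at both alkyne carbons, the reverse pairing of the ends leads to the same drawn product.

Two bonds form in this step. C8-C2 is a new bond between the acetyl-bearing carbon of the chain and one alkyne carbon, and N5-C7 is a new bond between the methyl-bearing nitrogen and the other alkyne carbon. Neither of the two triple bonds, C8-N9 and C2-C7, breaks: each keeps its two atoms joined, and written with localised bonds, each is a double bond on the right.

What is new in the product is a five-membered ring, a pyrazole, and it carries no formal charges. In that ring C8 bears the acetyl group, N5 the methyl group, C2 and C7 one cyano group each, and N9 nothing beyond its two ring bonds.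

On geometries from B3LYP-D3(BJ)/def2-SVP throughout: electronic energies in the gas phase, with barriers from the complex of the two partners. A complex of the two molecules lies 8.3 kcal/mol below them at B3LYP-D3(BJ)/def2-SVP, and the saddle point 1.5 kcal/mol below them: counted from the separated molecules the barrier would be negative, so the barriers here count from the complex. The depth of the complex is no sharp number here: in a double-zeta basis close partners borrow each other's basis functions, and that lowers both the complex and the transition state by a few kcal/mol against the separated molecules. From B3LYP-D3(BJ)/def2-SVP to B3LYP-D3(BJ)/def2-TZVP this step's barrier goes from 6.8 kcal/mol to 7.1 kcal/mol: by +0.3 kcal/mol. For that change the class's median is +0.8 kcal/mol over 153 steps computed alike; eight of ten lie between 0.0 kcal/mol and +1.3 kcal/mol; this step lies inside that span. For a next step of this class computed alike: add the class's median to the barrier at B3LYP-D3(BJ)/def2-SVP and allow for 0.8 kcal/mol: in eight of ten or more of these steps the sum lay that near the barrier at B3LYP-D3(BJ)/def2-TZVP. For this step the sum is 7.6 kcal/mol and the barrier at B3LYP-D3(BJ)/def2-TZVP 7.1 kcal/mol: 0.5 kcal/mol apart, within the allowance; taken as it is, the barrier at B3LYP-D3(BJ)/def2-SVP misses that at B3LYP-D3(BJ)/def2-TZVP by 0.3 kcal/mol; this step is one of the 153 steps counted.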